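Two bonds have to be made in `[CH:1]#[N+:9][O-:5].c1coc([CH:2]=[O:6])n1>>c1coc([C@H:2]2[O:5][N:9]=[CH:1][O:6]2)n1`: C1-O6 and O5-C2. No bond breaks entirely: C1-N9 drops to a double bond, and O6-C2 drops to a single bond. The step drawn here, read from left to right, is a 1,3-dipolar cycloaddition of a nitrile oxide to a carbonyl group. Partner A is `[CH:1]#[N+:9][O-:5]`, which bears C1, O5 and N9, and partner B is `[O:6]=[CH:2]c1ncco1`, which bears C2 and O6. C1 carries only a hydrogen, while C2 is an aldehyde carbon bonded to a five-membered ring with one nitrogen and one oxygen. O5 is the terminal oxygen of partner A and ends up bonded to C2, while O6, the carbonyl oxygen of partner B, ends up bonded to C1, so the new five-membered ring runs C2, O5, N9, C1, O6.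

What does the geometry of the saddle point look like, and where between the two ends of the path does it lie? At the saddle point the optimised structure has lengths of 1.89 Å for C1-O6 and 2.23 Å for O5-C2 at the transition state. For comparison, the product end has C1-O6 at 1.35 Å at the product end of the path and O5-C2 at 1.43 Å. Bond orders are Wiberg bond orders in the IAO basis and charges are IAO charges, at B3LYP-D3(BJ)/def2-SVP. How far has each new bond come on that scale? The calculation finds a bond order of 0.37 for C1-O6 at the transition state and a bond order of 0.26 for O5-C2; C1-O6 has made 35% of its change in bond order, and O5-C2 has made 27% of its change in bond order. The remaining ring bonds show a bond order of 2.16 for C1-N9, a bond order of 1.54 for O6-C2 and a bond order of 1.35 for N9-O5. The saddle point is early, and the path runs in one stage.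

Which partner gives electrons? Partner A has given up 0.06 e of charge at the transition state, and partner B has taken up 0.06 e of charge at the transition state. The frontier orbitals bear on the same question: the gap from the HOMO of partner A to the LUMO of partner B at B3LYP-D3(BJ)/def2-SVP, 5.2 eV, is smaller than the gap from the HOMO of partner B to the LUMO of partner A at B3LYP-D3(BJ)/def2-SVP, 7.9 eV.

The energy of the step remains. What follows is free energy (low modes after Grimme, 1 M) at ωB97M-V/def2-TZVP on geometries from B3LYP-D3(BJ)/def2-SVP in the gas phase wherever nothing else is named, with each barrier counted from the separated molecules. How high is the barrier? The calculation gives a barrier in free energy (low modes after Grimme, 1 M) above the separated molecules at ωB97M-V/def2-TZVP//B3LYP-D3(BJ)/def2-SVP in the gas phase that comes to 26.1 kcal/mol. What does it cost, in electronic energy, to bend each partner into shape? The electronic distortion energy of partner A at B3LYP-D3(BJ)/def2-SVP in the gas phase, 24.7 kcal/mol, is larger than that of partner B, 5.2 kcal/mol. The two distorted partners then meet with an electronic interaction energy of -17.6 kcal/mol between the two distorted partners at the transition state at B3LYP-D3(BJ)/def2-SVP in the gas phase. Where does the step end? The step closes with a reaction energy of -22.5 kcal/mol in free energy (low modes after Grimme, 1 M) between the separate, relaxed molecules of the two sides at ωB97M-V/def2-TZVP//B3LYP-D3(BJ)/def2-SVP in the gas phase.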